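`CO/[CH:5]=[CH:1]/[CH:8]=[CH:3]/C.FC(F)(F)[CH:4]=[O:2]>>CO[C@H:5]1[CH:1]=[CH:8][C@@H:3](C)[C@@H:4](C(F)(F)F)[O:2]1`

`C/[CH:3]=[CH:8]/[CH:1]=[CH:5]/CO.FC(F)(F)[CH:4]=[O:2]>>C[C@@H:3]1[CH:8]=[CH:1][C@H:5](CO)[O:2][C@@H:4]1C(F)(F)F`

The two reactions shown share their class: either one, taken from left to right as drawn, is a hetero-Diels-Alder reaction of a diene with a heterodienophile.

The methoxy member and the hydroxymethyl member start from the same aldehyde, which has a trifluoromethyl group on C4 and a double bond between C4 and O2. Each also starts from a diene with its double bonds at C1-C5 and C3-C8 and a methyl group on C3. The left-hand side of each reaction is thus two separate molecules. The right-hand side is one molecule, a six-membered ring of C5, C1, C8, C3, C4 and O2. In both members, C3-C4 forms and C5-O2 forms. C1-C5, C3-C8 and C4-O2 each drops to a single bond, and C8-C1 rises to a double bond.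

The one group that is changed stands on C5: the methoxy group in the methoxy member, the hydroxymethyl group in the hydroxymethyl member. On the left-hand side, C5 is an end carbon of the diene. On the right-hand side, C5 is the ring carbon bonded to O2. On both sides, then, the group sits directly on an atom whose bonds change. The methoxy group is attached to C5 through its oxygen atom. The hydroxymethyl group is attached through its carbon atom, with its oxygen one atom further off.

Both reaction energies are defined alike: the difference between the separate, relaxed molecules of the two sides, with the left-hand side subtracted; the structures of reactants and products were optimised once, in the gas phase, and both media use them; a difference of 1.0 kcal/mol or less is too close to call; above that, the lower reaction energy is the more negative or less positive one; the four reaction energies are electronic energies, computed at B3LYP-D3(BJ)/def2-SVP.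

The methoxy member's reaction energy in the gas phase amounts to -34.3 kcal/mol, the hydroxymethyl member's to -36.1 kcal/mol: a difference of 1.8 kcal/mol, and the hydroxymethyl member lies lower.

Taken in a conductor-like polarizable continuum model of toluene, the reaction energy is -33.3 kcal/mol in the methoxy member's case and -34.8 kcal/mol in the hydroxymethyl member's, so that the hydroxymethyl member lies 1.5 kcal/mol lower.

The difference, the hydroxymethyl member's reaction energy less the methoxy member's, is itself a reaction energy: that of a formal exchange, the hydroxymethyl member's reaction run forwards and the methoxy member's run backwards.

Putting the conductor-like model of toluene in place of the gas phase shifts the methoxy member's reaction energy by +1.0 kcal/mol and the hydroxymethyl member's by +1.3 kcal/mol: the difference goes from -1.8 kcal/mol to -1.5 kcal/mol, a change of 0.3 kcal/mol.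

For 479 pairs from 470 reactions of the class, by size, reaction energies shift by 1.1 kcal/mol in the median and differences change by 0.3 kcal/mol; eight in ten differences change by no more than 0.7 kcal/mol; ranking is possible in the gas phase for 337 pairs: in the conductor-like model of toluene the ranking comes out the same in 324, opposite in none, too close to call in 13; this pair is part of that count.

In the case of one more pair from this class, take the difference in the conductor-like model of toluene to be its value in the gas phase: within 0.7 kcal/mol of that value eight times out of ten; in 324 of the 337 ranked pairs the lower member stays the same; single reaction energies are shifted at least twice as much, 1.1 kcal/mol against 0.3 kcal/mol in the median; whether the continuum model is right in itself, these counts do not say.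

Carried over unchanged, this pair's difference would be off by 0.3 kcal/mol, within the 0.7 kcal/mol allowed; the ranking is the same both times: the hydroxymethyl member lies lower in the gas phase and in the conductor-like model of toluene.

How often such an estimate holds was counted on some computed cases of the class; for further cases it may hold less often.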